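`COC(=O)[CH:7]=[N+:4]=[N-:9].CCN=[C:1]=[S:8]`

The ring in which the bonds change holds five atoms, C7, N4, N9, S8 and C1, and the step is drawn as `COC(=O)[CH:7]=[N+:4]=[N-:9].CCN=[C:1]=[S:8]>>CC/N=[C:1]1/[C@@H:7](C(=O)OC)[N:4]=[N:9][S:8]1`. As drawn, from left to right, this step is a 1,3-dipolar cycloaddition of a diazo compound to an isothiocyanate. Partner A is `COC(=O)[CH:7]=[N+:4]=[N-:9]`, which bears N4, C7 and N9, and partner B is `CCN=[C:1]=[S:8]`, which bears C1 and S8. Partner A brings the three-atom chain C7, N4, N9, and partner B brings the two-atom unit C1, S8. The ends of the chain, C7 and N9, are the atoms that find new neighbours. The drawn structures show two new bonds, C7-C1 and N9-S8, each joining one partner to the other. C7-N4 drops to a single bond, and so does C1-S8. The ester group stands on C7, which also bears a hydrogen. The ethyl group stands on the nitrogen doubly bonded to C1, and that double bond remains in the product. Between N4 and N9 the drawing shows a double bond on both sides. Does the ring close in one passage over a single saddle point, or does an intermediate lie between? The path runs in one stage. Bond orders are Wiberg bond orders in the IAO basis and charges are IAO charges, at B3LYP-D3(BJ)/def2-SVP.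

Which of the two new bonds has come further at the saddle point? The forming bonds there span 2.00 Å for C7-C1 and 2.63 Å for N9-S8 at the transition state. In the product ring the same bonds show C7-C1 measuring 1.54 Å at the product end of the path and N9-S8 measuring 1.82 Å. Back at the saddle point, the structure carries a C7-C1 bond order of 0.46 at the transition state and an N9-S8 bond order of 0.25. C7-C1 has made 49% of its change in bond order, and N9-S8 has made 27% of its change in bond order. Along the path N9-S8 lags behind C7-C1. The pair has a synchronicity of 0.71 at the transition state. Where between the two ends does this structure lie? On average the two forming bonds stand at 38% of their change in bond order at the transition state, and this is an early transition state. Among the bonds already present, the structure has a C7-N4 bond order of 1.16 at the transition state, a C1-S8 bond order of 1.49 and an N4-N9 bond order of 2.42.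

Which partner gives electrons? Partner A has given up 0.25 e of charge at the transition state, and partner B has taken up 0.25 e of charge at the transition state. On C7, the path runs from a charge of -0.28 e on C7 at the reactant end of the path to a charge of -0.16 e on C7 at the transition state. On the orbital side, the gap from the HOMO of partner A to the LUMO of partner B at B3LYP-D3(BJ)/def2-SVP, 6.8 eV, is larger than the gap from the HOMO of partner B to the LUMO of partner A at B3LYP-D3(BJ)/def2-SVP, 4.5 eV.

Now the energies. Here the level is ωB97M-V/def2-TZVP//B3LYP-D3(BJ)/def2-SVP in the gas phase, energies are told in electronic energy and a barrier is measured from the separated molecules, save where something else is named. What does it cost to bend each partner into shape? The electronic distortion energy of partner B at B3LYP-D3(BJ)/def2-SVP in the gas phase, 21.9 kcal/mol, is larger than that of partner A, 18.1 kcal/mol. Against this stands an electronic interaction energy of -17.0 kcal/mol between the two distorted partners at the transition state at B3LYP-D3(BJ)/def2-SVP in the gas phase. How high is the barrier? The calculation gives a 25.0 kcal/mol barrier at ωB97M-V/def2-TZVP//B3LYP-D3(BJ)/def2-SVP in the gas phase, in electronic energy, above the separated molecules. And where does the step end? The path closes with a reaction energy of -7.7 kcal/mol at ωB97M-V/def2-TZVP//B3LYP-D3(BJ)/def2-SVP in the gas phase, in electronic energy, between the separate, relaxed molecules of the two sides.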